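`[Pd+:3]<-1<-2(<-[CH:1](C#N)=[CH2:2]2)(<-[P:6](C(C)C)(C(C)C)CC[P:4]1(C(C)C)C(C)C)[c:5]1cnc(NC(N(CC2CCCC2)c2ccc(C#N)cc2)=O)s1`

We begin with the thiazole ring, bonded to Pd3 through C5. Its carbon between sulfur and nitrogen carries a urea, and the outer nitrogen of that urea holds a cyanophenyl group and a cyclopentylmethyl group. Acrylonitrile also sits on Pd3, held side-on through C1 and C2, with its cyano group on C1. We put the step on the board: `[Pd+:3]<-1<-2(<-[CH:1](C#N)=[CH2:2]2)(<-[P:6](C(C)C)(C(C)C)CC[P:4]1(C(C)C)C(C)C)[c:5]1cnc(NC(N(CC2CCCC2)c2ccc(C#N)cc2)=O)s1>>[Pd+:3]<-12<-3(<-[c:5]4([cH]1nc(s4)NC(N(c1ccc(C#N)cc1)CC1CCCC1)=O)[CH2:2][C@@H:1]2C#N)<-[P:4](C(C)C)(CC[P:6]3(C(C)C)C(C)C)C(C)C`. In kind, the step is an insertion of an alkene into a bond between cationic palladium and an aryl carbon. The ligands of Pd3 at the start include bis(diisopropylphosphino)ethane. The origin of energies and structures is the neural network potential OrbMol v2. The system bears a single positive charge, with no counterion. As drawn, C5-C2 forms, Pd3-C2 breaks and Pd3-C5 loosens. This is one step of the cycle, from a complex treated as already formed. At the start C5 stands across Pd3 from P4, at the end C1 from P6; rearranged forms were left out. At the start the alkene already lies in the plane of the other ligands, and the cost of turning it from an upright form is not counted.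

The forecaster was given the structures, the type of step, the method and a remark on the start, but no number. It read the metal as a cationic centre held by a strongly donating diphosphine with bulky isopropyl groups, and it took the charge, helped by the cyano group, to make the alkene electrophilic. It judged the thiazolyl carbon C5 electron-rich, with sulfur beside it and a urea-type amino donor on the ring, and it reasoned that the aromatic π system could tilt toward C2 while still bonded to the metal, which argued for a low barrier. It reasoned that crowding from the phosphine pushed the aryl toward the alkene, and that the strong donor P4 already weakened Pd3-C5. It expected attack at the unsubstituted terminus to leave the metal on the carbon bearing the cyano group, which it judged to stabilise a metal-carbon bond. It reasoned that a carbon-carbon sigma bond replacing a π bond pointed clearly downhill, though it judged that the alkene held well to the metal and that the later contact with the arene was only weak. The forecaster therefore placed the saddle point fairly early to middling, with the bond from the metal to the ring only a little stretched.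

Let us write the distances on the board. C5-C2 runs from 2.62 Å before the step to 2.11 Å at the transition state and to 1.51 Å after the step. The forecast of 2.05 Å for C5-C2 in the transition structure was 0.06 Å too short. Before the step Pd3-C5 is 2.06 Å, at the saddle point 2.11 Å. For Pd3-C5 at the saddle the forecast was 2.12 Å, 0.01 Å too long. Pd3-C2 passes from 2.40 Å before the step to 2.42 Å in the transition state and to 2.73 Å after the step. C1-C2 runs from 1.36 Å through 1.41 Å in the transition structure to 1.53 Å. Pd3-C1 runs from 2.19 Å in the transition state to 2.09 Å after the step. Pd3-P4 goes from 2.38 Å through 2.33 Å in the transition structure to 2.27 Å. Pd3-P6 stands at 2.32 Å at the saddle point, against 2.29 Å before the step and 2.40 Å after the step. After the step C2 is a methylene joining the thiazole ring to C1, and C1 keeps its cyano group. The ring that moved stays on Pd3 at the end, side-on through C5 and its neighbour. OrbMol v2 approximates ωB97M-V/def2-TZVPD; a small network taught at that level on similar steps corrected its electronic energies. Now we turn to the energies. Values are gas-phase electronic energy, measured from the starting form. The step takes a climb of 4.5 kcal/mol to the saddle point. One starting conformer underlies the barrier. On the barrier the forecaster named 13.0 kcal/mol, which is 8.5 kcal/mol too high. The end lies 27.6 kcal/mol below the start, and we note 32.1 kcal/mol for the reverse step. The forecast of -13.0 kcal/mol for the end minus the start lay 14.6 kcal/mol too high.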